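`c1ccc([N+:5](=[CH2:8])[O-:6])cc1.C[C:7](C)=[CH2:4]`

How do these two molecules join up, and how high is the climb on the way?

Good question, and the place to begin is with the bonds. The bonds to be made are C8-C4 and O6-C7, and you can find their atoms in the reaction as drawn: `c1ccc([N+:5](=[CH2:8])[O-:6])cc1.C[C:7](C)=[CH2:4]>>C[C:7]1(C)[O:6][N:5](c2ccccc2)[CH2:8][CH2:4]1`.

As drawn, from left to right, this step is a 1,3-dipolar cycloaddition of a nitrone to an alkene.

Take `c1ccc([N+:5](=[CH2:8])[O-:6])cc1` to begin with. Here C8 is a methylene end, double-bonded to N5. N5 also holds O6 and the phenyl ring, and it bears the formal positive charge, while O6 bears the formal negative one. Now take `C[C:7](C)=[CH2:4]`. C4 is its methylene end, double-bonded to C7, and C7 carries two methyl groups.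

Next read the product, `C[C:7]1(C)[O:6][N:5](c2ccccc2)[CH2:8][CH2:4]1`. C8 is bonded to C4, O6 is bonded to C7, and the atoms O6, N5, C8, C4 and C7 make a ring of five. The formal charges on N5 and O6 are gone. C8-N5 drops to a single bond, and C4-C7 drops to a single bond. Both remain in the ring as single bonds.

So the drawing tells you which atoms end up joined. It leaves open how high the path climbs and where along it the transition state stands, and those are the questions to carry along.

To follow the path you need two conventions. The setting, unless another is named: electronic energy, B3LYP-D3(BJ)/def2-SVP, the gas phase, with a barrier measured from the complex of the two partners. The charges are IAO charges and the bond orders are of Wiberg's kind, in the IAO basis.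

We will read the path at a few points, and at each one the pair C8 and C4 and the pair O6 and C7 are the atoms to watch. 3% of the way along the stretch of the path in which the bonds change, the electronic energy at B3LYP-D3(BJ)/def2-SVP in the gas phase lies 4.3 kcal/mol above the complex of the two partners; C8-C4 measures 2.73 Å (bond order 0.06), O6-C7 measures 2.66 Å (0.05).

With C8-C4 and O6-C7 in view, where does the transition state lie? The transition state lies at 42% of the stretch of the path in which the bonds change.

How high does that put the barrier for making C8-C4 and O6-C7? The calculation gives a barrier that comes to 10.6 kcal/mol above the complex of the two partners, in electronic energy at B3LYP-D3(BJ)/def2-SVP in the gas phase. Beside it the calculation places a barrier that comes to 15.0 kcal/mol above the complex of the two partners, in electronic energy at ωB97M-V/def2-TZVP//B3LYP-D3(BJ)/def2-SVP in the gas phase.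

What do C8-C4 and O6-C7 look like at the transition state? 42% of the way along the stretch of the path in which the bonds change, the electronic energy at B3LYP-D3(BJ)/def2-SVP in the gas phase lies 10.6 kcal/mol above the complex of the two partners; C8-C4 measures 2.19 Å (bond order 0.37), O6-C7 measures 2.29 Å (0.24).

Taking C8-C4 and O6-C7 as a pair, how far through their change do they stand there? At the transition state the two forming bonds stand, on average, at 32% of their change in bond order; under 40% counts as early and over 60% as late, so it is early; the per cent of the stretch measures something else, the place on the way.

Along the path the bonds change in one stage.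

Stay with C8-C4 and O6-C7 on the descent. 98% of the way along the stretch of the path in which the bonds change, the electronic energy at B3LYP-D3(BJ)/def2-SVP in the gas phase lies 24.4 kcal/mol below the complex of the two partners; C8-C4 measures 1.56 Å (bond order 0.97), O6-C7 measures 1.64 Å (0.80). From the point at 98% of that stretch the energy has 6.4 kcal/mol yet to fall to the minimum at the product end of the path. The step has a reaction energy of -30.8 kcal/mol between the minima at the two ends of the path, in electronic energy at B3LYP-D3(BJ)/def2-SVP in the gas phase.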